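Which bonds does the step `O=[C:8]1[C@@H:6]2C[C@@H](Cl)[C@@H:1]([CH:2]=[CH:5]2)[O:9]1>>O=[C:8]=[O:9].Cl[C@@H]1C[CH:6]=[CH:5][CH:2]=[CH:1]1` break, and what stands on each side of it?

The reacting carbons C1 and C6 are the two bridgeheads of the bicycle `O=[C:8]1[O:9][C@@H:1]2[CH:2]=[CH:5][C@H:6]1C[C@H]2Cl`: C1 bears one hydrogen, the ring oxygen O9, the alkene carbon C2 and a carbon that carries chlorine, and C6 bears one hydrogen, the carbonyl carbon C8, the alkene carbon C5 and a methylene carbon. The step drawn here, read from left to right, is a retro-Diels-Alder loss of carbon dioxide from the bicyclic adduct of a 2-pyrone and an alkene.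

O9 and C8 form the ester bridge, and C8 also carries the carbonyl oxygen. C2 and C5 are joined by the one carbon-carbon double bond of the reactant. The product side holds two molecules. `O=[C:8]=[O:9]` is carbon dioxide, made up of C8, O9 and the carbonyl oxygen. `Cl[C@H]1[CH:1]=[CH:2][CH:5]=[CH:6]C1` is a six-membered carbon ring with two double bonds, one methylene carbon and one carbon that bears chlorine. As drawn, two bonds break: C6-C8 breaks and C1-O9 breaks. No bond forms between atoms that were apart in the reactant. O9-C8 rises to a double bond. C6-C5 rises to a double bond, C2-C1 rises to a double bond, and C5-C2 drops to a single bond.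

One set of geometries, optimised at B3LYP-D3(BJ)/def2-SVP, serves both levels; the energies are electronic, in the gas phase; reaction energies are differences between the separate, relaxed molecules of the two sides. From M06-2X/def2-TZVP to ωB97M-V/def2-TZVP this step's reaction energy goes from -4.8 kcal/mol to -3.5 kcal/mol; that is a shift of +1.3 kcal/mol. In this class, with 384 steps counted, the same change of level shifts the reaction energy by +1.8 kcal/mol in the median, by +1.4 kcal/mol to +2.4 kcal/mol in eight of ten; this step, one of those counted, lies under that span. For a further step of this class, the reaction energy at ωB97M-V/def2-TZVP is estimated as the one at M06-2X/def2-TZVP plus 1.8 kcal/mol, with a margin of 0.6 kcal/mol (how far that span reaches from its median); it is the shift's spread that the margin measures: how near either level comes to the true value is another matter. Applied to this step, the rule turns -4.8 kcal/mol into -3.0 kcal/mol (plus 1.8 kcal/mol); at ωB97M-V/def2-TZVP the calculation gives -3.5 kcal/mol, a gap of 0.5 kcal/mol, inside the margin; a step beyond the span's end nearer the median can still lie inside the margin, which is the span's longer side.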